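Let us start with what the forecaster has on the board and what it lacks. It has the two drawings, `NNC(=O)C=O` on the left and `[C-]#[O+]` with `NNC=O` on the right, the list of bonds that change, and the method. It has no energy, no length, no bond order. With labels the step is `N[NH:7][C:9](=[O:2])[CH:8]=O>>[O+:2]#[C-:9].N[NH:7][CH:8]=O`.

We read the drawings ourselves for a moment. C9 sits between N7 and C8 and carries O2. On the right C9 and O2 have left as a pair, and N7 is joined to C8. So N7-C8 forms, C9-C8 breaks, and N7-C9 breaks. The three atoms N7, C8 and C9 make up a triangle on the way, and O2 hangs outside it.

Now the forecaster's reasoning. It pictured the formyl carbon sliding from one neighbour to the other across that triangle, with nothing external to help. The forecaster reasoned that two strong bonds would have to be given up while the new one is only partly made. It also thought that the departing fragment would have to reorganise on the way out. The lone pair on nitrogen should soften the cost, in the forecaster's view, but the climb was still expected to be costly. For the geometry, the forecaster expected the carbon-carbon bond of the triangle to be the most stretched coordinate. The bond from nitrogen to the departing carbon was expected to stretch less, since the forecaster thought that it starts shorter and is stiffened by its amide character. With two bonds partly gone and one partly made, the forecaster concluded that the saddle point should sit midway along the path.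

We turn to the optimised structures, bond by bond. At the start the calculation has C9-C8 at 1.53 Å at the reactant end of the path, and then C9-C8 at 1.69 Å at the transition state. On this distance, the forecast of 1.95 Å for C9-C8 is 0.26 Å longer than the calculated value.

The second side of the triangle is the amide bond. Here we find N7-C9 at 1.35 Å at the reactant end of the path, and at the saddle point N7-C9 at 1.71 Å at the transition state. The forecast of 1.75 Å for N7-C9 is 0.04 Å longer than the calculated value and counts as a hit. But the guess that C9-C8 would stretch most and N7-C9 less does not hold: N7-C9 stretches more.

The third side is the new bond. The saddle point shows N7-C8 at 1.65 Å, and the path ends with N7-C8 at 1.37 Å at the product end of the path.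

Lengths alone do not tell us how much bonding is left, so we ask for bond orders; the charges are IAO charges and the bond orders are of Wiberg's kind, in the IAO basis, at B3LYP-D3(BJ)/def2-SVP. For the two sides that open, the bond order of C9-C8 at the transition state, 0.65, and that of N7-C9, 0.62, are about the same. The side that closes has a bond order of 0.63 for N7-C8 at the transition state, and outside the ring we see a bond order of 2.08 for C9-O2. Counted as progress, N7-C8 has made 52% of its change in bond order, and N7-C9 has made 50% of its change in bond order. For the remaining side, C9-C8 has made 29% of its change in bond order. In the calculation at the transition state, N7-C9 is further along than C9-C8, and along the path the bonds change in one stage. As an overall figure, on average the three forming and breaking bonds stand at 44% of their change in bond order at the transition state. Where that puts the saddle point on the path: the blind forecast that the transition state would be central holds: the transition state is central.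

What is left on the board is the height of it all. A word on the convention: energies are given in electronic energy at M06-2X/def2-TZVP//B3LYP-D3(BJ)/def2-SVP in the gas phase, unless something else is named, and a barrier is counted from the minimum at the reactant end of the path. The two ends of the path are separated by a 3.4 kcal/mol reaction energy in electronic energy between the minima at the two ends of the path at M06-2X/def2-TZVP//B3LYP-D3(BJ)/def2-SVP in the gas phase. For the climb to the triangle the computed result is a barrier in electronic energy above the minimum at the reactant end of the path at M06-2X/def2-TZVP//B3LYP-D3(BJ)/def2-SVP in the gas phase that comes to 67.5 kcal/mol. Set against this number, the blind forecast of 57.0 kcal/mol for the barrier in electronic energy above the minimum at the reactant end of the path at M06-2X/def2-TZVP//B3LYP-D3(BJ)/def2-SVP in the gas phase lies 10.5 kcal/mol under the calculated value.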